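`C/[CH:9]=[CH:2]/[CH:5]=[CH2:7].C[C:4](C=O)=[CH2:8]`

A methyl group sits on C9, at one end of the diene `[CH2:7]=[CH:5]/[CH:2]=[CH:9]/C`, and the other end, C7, is an unsubstituted methylene carbon. In the partner `[CH2:8]=[C:4](C)C=O`, C4 bears both a methyl group and a formyl group, and the carbon at the far end of its double bond, C8, is a methylene end. The step as drawn is `C/[CH:9]=[CH:2]/[CH:5]=[CH2:7].C[C:4](C=O)=[CH2:8]>>C[C@@H:9]1[CH:2]=[CH:5][CH2:7][CH2:8][C@@:4]1(C)C=O`. The step drawn here, read from left to right, is a Diels-Alder reaction. Two bonds form: C7-C8 joins the two methylene ends, and C9-C4 joins the methyl-bearing carbon of the diene to the carbon that carries the methyl and formyl groups. The former double bonds C2-C9, C7-C5 and C8-C4 each drop to a single bond, and C5-C2 rises to a double bond. A six-membered ring closes in the product `C[C@@H]1C=CCC[C@@]1(C)C=O`.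

At the saddle point the reacting atoms form a ring of six atoms; the shape is exo, with formyl as the reference group, and s-cis. This saddle point and the minima on both sides were optimised at B3LYP-D3(BJ)/def2-SVP in the gas phase, and each further level is a single point on those geometries. How high is the barrier at each level? What reaction energy belongs to each? How far does each barrier lie from the value at the geometry's own level?

What follows is electronic energy at B3LYP-D3(BJ)/def2-SVP in the gas phase, with each barrier counted from the separated molecules, wherever nothing else is named. For the saddle point, the calculation gives a 12.2 kcal/mol barrier at B3LYP-D3(BJ)/def2-SVP in the gas phase, in electronic energy, above the separated molecules. A first single point returns an 11.4 kcal/mol barrier at B3LYP-D3(BJ)/6-31G(d)//B3LYP-D3(BJ)/def2-SVP in the gas phase, in electronic energy, above the separated molecules. The second one yields a 15.9 kcal/mol barrier at ωB97X-D/def2-SVP//B3LYP-D3(BJ)/def2-SVP in the gas phase, in electronic energy, above the separated molecules. The third comes to a 17.6 kcal/mol barrier at ωB97X-D/6-311+G(d,p)//B3LYP-D3(BJ)/def2-SVP in the gas phase, in electronic energy, above the separated molecules.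

Now the reaction energies. The step as a whole carries a -37.9 kcal/mol reaction energy at B3LYP-D3(BJ)/def2-SVP in the gas phase, in electronic energy, between the separate, relaxed molecules of the two sides. The first single point yields a -37.7 kcal/mol reaction energy at B3LYP-D3(BJ)/6-31G(d)//B3LYP-D3(BJ)/def2-SVP in the gas phase, in electronic energy, between the separate, relaxed molecules of the two sides. The second one yields a -46.6 kcal/mol reaction energy at ωB97X-D/def2-SVP//B3LYP-D3(BJ)/def2-SVP in the gas phase, in electronic energy, between the separate, relaxed molecules of the two sides. The third yields a -41.7 kcal/mol reaction energy at ωB97X-D/6-311+G(d,p)//B3LYP-D3(BJ)/def2-SVP in the gas phase, in electronic energy, between the separate, relaxed molecules of the two sides.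

What remains is the shift of each barrier against the geometry's own level, with the single points in the same order. For the first of them, going from B3LYP-D3(BJ)/def2-SVP to B3LYP-D3(BJ)/6-31G(d)//B3LYP-D3(BJ)/def2-SVP, in electronic energy in the gas phase, moves the barrier, counted from the separated molecules, by 0.8 kcal/mol: the two values count as about the same. For the second, going from B3LYP-D3(BJ)/def2-SVP to ωB97X-D/def2-SVP//B3LYP-D3(BJ)/def2-SVP, in electronic energy in the gas phase, raises the barrier, counted from the separated molecules, by 3.7 kcal/mol. For the third, going from B3LYP-D3(BJ)/def2-SVP to ωB97X-D/6-311+G(d,p)//B3LYP-D3(BJ)/def2-SVP, in electronic energy in the gas phase, raises the barrier, counted from the separated molecules, by 5.4 kcal/mol.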